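`C[C:8](C#N)=[N+:5]=[N-:6].C/[CH:1]=[N:3]/c1ccc(Cl)cc1`

Five atoms make up the ring in which the bonds change: C8, N5, N6, N3 and C1. The reaction as drawn is `C[C:8](C#N)=[N+:5]=[N-:6].C/[CH:1]=[N:3]/c1ccc(Cl)cc1>>C[C@:8]1(C#N)[N:5]=[N:6][N:3](c2ccc(Cl)cc2)[C@H:1]1C`. As drawn, from left to right, this step is a 1,3-dipolar cycloaddition of a diazo compound to an imine. Partner A is `C[C:8](C#N)=[N+:5]=[N-:6]`, which bears N5, N6 and C8, and partner B is `C/[CH:1]=[N:3]/c1ccc(Cl)cc1`, which bears C1 and N3.

Start with the drawing. Two bonds have to form, C8-C1 and N6-N3, and these close the ring. C8-N5 drops to a single bond, and C1-N3 drops to a single bond. N5 and N6 are drawn doubly bonded on both sides of the arrow. C8 carries a methyl group and a cyano group. C1 carries a methyl group and one hydrogen. N3 carries the chlorophenyl ring. That leaves three things open. Does one end of the new ring close ahead of the other? Does the path stop at an intermediate on the way? And which pairing of filled and empty orbitals lies closer between the two molecules?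

Take the orbitals to begin with, since there are two ways to pair them. The gap from the HOMO of partner A to the LUMO of partner B at B3LYP-D3(BJ)/def2-SVP, 5.5 eV, is larger than the gap from the HOMO of partner B to the LUMO of partner A at B3LYP-D3(BJ)/def2-SVP, 3.8 eV.

Now the saddle point itself. The optimised structure has C8-C1 at 2.04 Å and N6-N3 at 2.16 Å at the transition state. In the product ring the same two bonds appear as C8-C1 at 1.56 Å at the product end of the path and N6-N3 at 1.35 Å. How far has each bond come? To put that in numbers, by bond order is meant the Wiberg bond order in the IAO basis, by charge the IAO charge. The bond order of N6-N3 at the transition state, 0.33, is smaller than that of C8-C1, 0.47. Put as progress, C8-C1 has covered 50% of the way to its product bond order at the transition state, and N6-N3 has covered 28% of the way to its product bond order. The structure has a single imaginary frequency of 463i cm-1, and in that motion C8-C1 makes up 74% of the stretching of the two forming bonds in the imaginary mode. Along the path N6-N3 lags behind C8-C1.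

For the bonds already present, the saddle point has a C8-N5 bond order of 1.06 at the transition state, a C1-N3 bond order of 1.41 and an N5-N6 bond order of 2.35. Where does this structure lie between the two ends? On average the two forming bonds stand at 39% of their change in bond order, and this is an early transition state. And the question of an intermediate? The path runs in one stage.

What I want from a calculation, as someone who makes rings like this one, is the height of the climb. Here the level is B3LYP-D3(BJ)/def2-SVP in the gas phase, energies are told in enthalpy and a barrier is measured from the complex of the two partners, save where something else is named. On the geometries optimised at B3LYP-D3(BJ)/def2-SVP, the saddle point's and those of the minima on both sides, the barrier in enthalpy above the complex of the two partners in the gas phase comes to 26.4 kcal/mol at B3LYP-D3(BJ)/def2-SVP, 24.9 kcal/mol at B3LYP/6-31G(d), 26.7 kcal/mol at ωB97M-V/def2-TZVP and 28.8 kcal/mol at ωB97X-D/def2-TZVP.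

Where does the step end? The calculation gives a reaction energy of -10.4 kcal/mol at B3LYP-D3(BJ)/def2-SVP in the gas phase, in enthalpy, between the minima at the two ends of the path.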